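The same two molecules stand at the start of both paths: the furan `o1[cH:2][cH:7][cH:5][cH:9]1` and the thioketone `C[C:4](c1ccc(OC(F)(F)F)cc1)=[S:3]`. The furan is a five-membered ring with its oxygen between C2 and C9. In the thioketone, C4 is doubly bonded to S3 and carries a methyl group and a phenyl ring with a trifluoromethoxy group.

The fork does not lie in the bonds, which are the same on both paths. Each new bond joins one end of the furan to one end of the thioketone: C2-C4 forms and C9-S3 forms, in the same step. C4-S3 drops to a single bond. C7-C5 rises to a double bond, C2-C7 drops to a single bond and C5-C9 drops to a single bond. The furan oxygen ends up as a bridge between C2 and C9.

The paths go by two names. The endo path leads to `C[C@:4]1(c2ccc(OC(F)(F)F)cc2)[C@@H:2]2O[C@@H:9]([CH:5]=[CH:7]2)[S:3]1` and the exo path to `C[C@:4]1(c2ccc(OC(F)(F)F)cc2)[C@H:2]2O[C@H:9]([CH:5]=[CH:7]2)[S:3]1`. Both drawn products hold a five-membered ring of C2, the oxygen, C9, S3 and C4, and a six-membered ring of C2, C7, C5, C9, S3 and C4. The two drawings join the same atoms to one another; C4 is written alike in both, and the configuration written at C2 and at C9 is the opposite one.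

What is open can be put as questions. How high does each barrier come out? Do the two transition states differ in how far the new bonds have come? Do the two products differ in energy?

On each path the reacting atoms form a ring of six atoms at the transition state. For the energies in this discussion, unless the sentence names something else, read every energy as electronic energy at ωB97M-V/def2-TZVP on geometries from B3LYP-D3(BJ)/def2-SVP in the gas phase and every barrier as measured from the separated molecules. Turning to the two saddle points, the barrier in electronic energy above the separated molecules at ωB97M-V/def2-TZVP//B3LYP-D3(BJ)/def2-SVP in the gas phase on the exo path, 12.9 kcal/mol, and that on the endo path, 12.9 kcal/mol, are about the same. Set as a gap, the barrier in electronic energy above the separated molecules at ωB97M-V/def2-TZVP//B3LYP-D3(BJ)/def2-SVP in the gas phase of the endo path and that of the exo path lie 0.0 kcal/mol apart, which counts as about the same. For the fork as a whole, the exo path and the endo path lie too close to name a winner.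

The structures of the two saddle points come next. Progress along a bond is read here from its order, and bond orders are Wiberg bond orders in the IAO basis, at B3LYP-D3(BJ)/def2-SVP. Set side by side, the two paths are about the same in the C2-C4 distance, the C9-S3 distance, the share of its change in bond order that C2-C4 has made and the share of its change in bond order that C9-S3 has made, all at the transition state. Which new bond has come further on the endo path? At the endo transition state, C9-S3 and C2-C4 are about equally far along. And on the exo path? At the exo transition state, C2-C4 and C9-S3 are about equally far along. Where does each saddle point stand between the starting pair and the product? The transition state is central in both paths.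

The products of the fork are the next thing to compare, and for them the reaction energy in electronic energy between the separate, relaxed molecules of the two sides at ωB97M-V/def2-TZVP//B3LYP-D3(BJ)/def2-SVP in the gas phase on the exo path, -8.1 kcal/mol, and that on the endo path, -8.9 kcal/mol, are about the same. A second reading of the two barriers completes the comparison: the barrier in electronic energy above the separated molecules at B3LYP-D3(BJ)/def2-SVP in the gas phase on the exo path, 10.5 kcal/mol, and that on the endo path, 10.4 kcal/mol, are about the same.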